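The 3-furyl member is drawn as `C[Si](C)(C)[N:9]=[N+:3]=[N-:6].c1cc(C[C:8]#[CH:1])co1>>C[Si](C)(C)[n:9]1[n:3][n:6][cH:1][c:8]1Cc1ccoc1`, the methoxymethyl member as `C[Si](C)(C)[N:9]=[N+:3]=[N-:6].COCC[C:8]#[CH:1]>>COCC[c:8]1[n:9]([Si](C)(C)C)[n:3][n:6][cH:1]1`.

Each of the two reactions drawn here, read from left to right, is a 1,3-dipolar cycloaddition of an azide to an alkyne.

A single group separates the two structures: the alkyne of the 3-furyl member carries a 3-furyl ring where the alkyne of the methoxymethyl member carries a methoxymethyl group. The azide partner in both is trimethylsilyl azide, a chain of three nitrogen atoms, N9, N3 and N6, with the silicon on N9 and N6 at the other end. The alkyne partner in both is terminal: C1 bears a hydrogen, and C8 bears a methylene carbon. In the 3-furyl member, this methylene carbon is bonded to a ring carbon of furan, a five-membered ring with one oxygen atom, and that ring carbon is not adjacent to the oxygen. In the methoxymethyl member, the same methylene carbon is bonded to the carbon of the methoxymethyl group, an ether chain. The changed group stands on no atom that gains a bond, but on an atom next to one: the methylene carbon lies between it and C8. In both reactions two bonds form, N9-C8 and N6-C1, and no bond breaks: the nitrogen chain stays connected, and C8-C1, drawn triple in the alkyne, remains as a bond of the new ring. Each product is a triazole, a five-membered ring of N9, N3, N6, C1 and C8, with the silicon on N9, the hydrogen on C1 and the methylene carbon on C8.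

Both levels use one set of geometries, optimised at B3LYP-D3(BJ)/def2-SVP; all barriers here are electronic energies in the gas phase; two barriers that lie 1.0 kcal/mol or less apart count as too close to call; the two barriers have the same kind of zero: the separated molecules.

The barriers at M06-2X/def2-TZVP are 22.7 kcal/mol for the 3-furyl member and 25.8 kcal/mol for the methoxymethyl member; the gap is 3.1 kcal/mol, and the lower barrier is the 3-furyl member's.

At ωB97M-V/def2-TZVP the barrier is 19.8 kcal/mol for the 3-furyl member and 23.2 kcal/mol for the methoxymethyl member: the 3-furyl member has the lower barrier, by 3.4 kcal/mol.

Set against M06-2X/def2-TZVP, ωB97M-V/def2-TZVP moves the 3-furyl member's barrier by -2.9 kcal/mol and the methoxymethyl member's by -2.6 kcal/mol; taken as the methoxymethyl member's barrier less the 3-furyl member's, the gap is +3.1 kcal/mol at M06-2X/def2-TZVP and +3.4 kcal/mol at ωB97M-V/def2-TZVP, a move of 0.3 kcal/mol.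

With 697 pairs of 504 reactions of this class counted, by size, the median move is 2.6 kcal/mol for a barrier and 0.1 kcal/mol for a gap, and eight gaps of ten move by 0.3 kcal/mol or less; taken over the 364 pairs whose gap is called at M06-2X/def2-TZVP: the same order at ωB97M-V/def2-TZVP in 344, the other order in none, too close to call in 20; this pair is one of those counted.

Should a further pair of this class come up, what the gap is at M06-2X/def2-TZVP serves as the estimate at ωB97M-V/def2-TZVP, and eight of ten stay within 0.3 kcal/mol of that; a barrier by itself moves by 2.6 kcal/mol in the median, at least twice as far as a gap (0.1 kcal/mol); the 0.3 kcal/mol comes from the spread of the gaps' moves and says nothing of the error of either level.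

This pair's gap moves by 0.3 kcal/mol, within the allowance of 0.3 kcal/mol; and the order stands: the lower barrier is the 3-furyl member's at M06-2X/def2-TZVP and at ωB97M-V/def2-TZVP.

How often such an estimate holds was counted on some computed cases of the class; for further cases it may hold less often.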